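Student: Take `O=[CH:2][OH:4].O[C:6](O)=[O:9]>>O=[C:2]=[O:4].O[CH:6](O)[OH:9]`: which bonds change, and how far apart do two kinds of calculation put its barrier?

Tutor: C6-H2 and H4-O9 have to be made, and C2-H2 and O4-H4 have to be broken. This step is classed by the bonds that change in it: a carbon-hydrogen bond forms, a hydrogen-oxygen bond forms, a carbon-hydrogen bond breaks, a hydrogen-oxygen bond breaks, a carbon-oxygen single bond becomes a double bond and a carbon-oxygen double bond becomes a single bond; the other members are steps that start from two molecules, taken from a public data set and computed anew, that share this pattern. Membership goes by the changing bonds and by which of them share an atom, not by what else the molecules bear; the largest member has 9 non-hydrogen atoms.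

Now the molecules, as drawn. On the left stands formic acid, whose carbon C2 bears H2, a doubly bonded oxygen and the hydroxyl oxygen O4, and O4 carries H4. Beside it stands carbonic acid, whose carbon C6 bears two hydroxyl groups and a double bond to O9, and O9 carries no hydrogen. All the molecules are neutral as drawn, and two go in and two come out. H2 crosses from carbon to carbon, from C2 to C6, and H4 crosses from oxygen to oxygen, from O4 to O9. C2-O4 rises to a double bond, and C6-O9 drops to a single bond. At the saddle point C2, H2, C6, O9, H4 and O4 form a ring of six atoms. The products are carbon dioxide, whose C2 bears two double bonds to oxygen and no hydrogen, and methanetriol, whose C6 now bears the former H2 and three hydroxyl groups, one of them O9 with the former H4.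

Both barriers are electronic energies in the gas phase, counted from the separated molecules, on geometries from B3LYP-D3(BJ)/def2-SVP. This step's barrier is 38.2 kcal/mol at B3LYP/def2-SVP and 34.9 kcal/mol at B3LYP-D3(BJ)/def2-SVP: it moves by -3.3 kcal/mol. The class's own record, 30 steps computed alike: a median move of -4.2 kcal/mol, eight of ten from -5.1 kcal/mol to -3.3 kcal/mol: this step lies at the upper edge of that span. Add the class's median to a barrier at B3LYP/def2-SVP: in eight of ten or more of these steps the sum lay within 0.9 kcal/mol of the barrier at B3LYP-D3(BJ)/def2-SVP; on a next step of the class allow for as much. Taken as it is, this step's barrier at B3LYP/def2-SVP misses the one at B3LYP-D3(BJ)/def2-SVP by 3.3 kcal/mol; the class's median added gives a sum of 34.0 kcal/mol, 0.9 kcal/mol away: within the allowance. The 30 steps counted include this step.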